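The nitrone `[CH2:3]=[N+:8]([O-:9])C1CC1` carries a cyclopropyl group on its nitrogen, N8, and no substituent beyond two hydrogens on its methylene carbon, C3; the nitrile `CCC[C:7]#[N:1]` carries a propyl chain on its carbon, C7, while its nitrogen, N1, bears no group at all. The reaction as drawn is `C1CC1[N+:8](=[CH2:3])[O-:9].CCC[C:7]#[N:1]>>CCC[C:7]1=[N:1][CH2:3][N:8](C2CC2)[O:9]1`. As drawn, from left to right, this step is a 1,3-dipolar cycloaddition of a nitrone to a nitrile. In the nitrone, N8 bears a formal positive charge, is double-bonded to C3 and is single-bonded to O9, which bears a formal negative charge. In the nitrile, C7 and N1 share a triple bond. Two bonds form: C3-N1 joins the methylene carbon to the nitrile nitrogen, and O9-C7 joins the nitrone oxygen to the nitrile carbon. C3-N8 drops to a single bond, and the triple bond N1-C7 drops to a double bond. The product contains a new five-membered ring, in which C7 bears the propyl chain and O9, C3 is a methylene group between N1 and N8, and N8, now neutral, bears the cyclopropyl group. Electronic energies in the gas phase, barriers from the separated molecules; both levels on geometries from B3LYP-D3(BJ)/def2-SVP. This step's barrier reads 13.6 kcal/mol at B3LYP-D3(BJ)/def2-SVP and 17.3 kcal/mol at B3LYP-D3(BJ)/def2-TZVP, a move by +3.7 kcal/mol. The 55 steps of its class computed alike show +4.8 kcal/mol in the median for that change, eight of ten between +4.1 kcal/mol and +5.5 kcal/mol: this step lies under the lower end of that span. What to allow for on a next step of this class computed alike: 0.7 kcal/mol around the barrier at B3LYP-D3(BJ)/def2-SVP with the class's median added, as in eight of ten or more of these steps. Left as it stands, this step's 13.6 kcal/mol at B3LYP-D3(BJ)/def2-SVP lies 3.7 kcal/mol from its barrier at B3LYP-D3(BJ)/def2-TZVP; with the median added the sum reads 18.4 kcal/mol and misses by 1.1 kcal/mol: outside the allowance. This step belongs to the 55 steps counted.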